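`COc1ccc(/[N:6]=[CH:7]/[CH:4]=[C:5](C)[CH3:2])cc1>>COc1ccc([NH:6]/[CH:7]=[CH:4]\[C:5](C)=[CH2:2])cc1`

`C[C:5]([CH3:2])=[CH:4]/[CH:7]=[N:6]/c1cccc(C#N)c1>>C[C:5](=[CH2:2])/[CH:4]=[CH:7]\[NH:6]c1cccc(C#N)c1`

The pair shown is made of two reactions of a single class: each time, from left to right as drawn, a [1,5] sigmatropic shift of hydrogen from a methyl group, cis to the imine carbon and facing the lone pair of nitrogen, to the nitrogen of a 1-azadiene, giving a dienamine.

Same in the 4-methoxyphenyl member and the 3-cyanophenyl member: the chain N6, C7, C4, C5, C2, plus a second methyl group on C5 that stays as drawn. Left-hand side, each time: an azadiene with N6 double-bonded to C7 and C4 double-bonded to C5, C2 being a methyl carbon that carries H2. Right-hand side, each time: a dienamine with the former H2 on N6 and C2 as a methylene end. Bond changes, told once for both: H2-N6 forms and H2-C2 breaks. C2-C5 rises to a double bond, and so does C4-C7. C5-C4 drops to a single bond, and so does C7-N6. Now the one changed group, the aryl group on N6: 4-methoxyphenyl in one member, 3-cyanophenyl in the other. On both sides of both reactions its ring is bonded directly to N6, an atom whose bonds change. The ring's own substituent stands further off: the methoxy group para to the ring carbon bonded to N6, the cyano group meta to that carbon.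

The level B3LYP-D3(BJ)/def2-SVP and electronic energy are common to the four reaction energies; structures are not part of the comparison: reactants and products are the gas-phase ones in both media; a reaction energy is, for both members, the difference between the reactant and the product, each at its lowest located minimum, left-hand side subtracted from right-hand side; two reaction energies within 1.0 kcal/mol of each other are too close to call; otherwise the more negative one is named as the lower.

The 4-methoxyphenyl member's reaction energy in the gas phase amounts to 2.7 kcal/mol, the 3-cyanophenyl member's to 1.9 kcal/mol: too close to call, the difference being 0.8 kcal/mol.

Taken in a conductor-like polarizable continuum model of acetonitrile, the reaction energy is 2.0 kcal/mol in the 4-methoxyphenyl member's case and 0.7 kcal/mol in the 3-cyanophenyl member's: a difference of 1.3 kcal/mol, and the 3-cyanophenyl member lies lower.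

The difference, the 3-cyanophenyl member's reaction energy less the 4-methoxyphenyl member's, is what a formal exchange would cost or give: the 3-cyanophenyl member's reaction forwards together with the 4-methoxyphenyl member's backwards.

The step from the gas phase to the conductor-like model of acetonitrile changes the reaction energy of the 4-methoxyphenyl member by -0.7 kcal/mol and that of the 3-cyanophenyl member by -1.2 kcal/mol: the difference goes from -0.8 kcal/mol to -1.3 kcal/mol, a change of 0.5 kcal/mol.

Within the class (146 counted pairs from 120 reactions), one reaction energy shifts by 0.7 kcal/mol and a pair's difference by 0.9 kcal/mol (median sizes); in eight pairs out of ten the difference changes by 1.9 kcal/mol at most; ranking is possible in the gas phase for 95 pairs: in the conductor-like model of acetonitrile the ranking comes out the same in 87, opposite in none, too close to call in 8; the pairs counted for the class include this pair.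

If a further pair from the class is to be judged, carry the difference in the gas phase over unchanged; eight times out of ten the difference in the conductor-like model of acetonitrile lies within 1.9 kcal/mol of that; of the 95 ranked pairs the ranking survives in 87; for a single reaction energy the median shift, 0.7 kcal/mol, is not above the 0.9 kcal/mol by which a difference changes; the accuracy of the continuum model is not what these counts test.

For this pair the rule is off by 0.5 kcal/mol, a miss within the 1.9 kcal/mol that covers eight pairs in ten; and a ranking is possible in the conductor-like model of acetonitrile (the 3-cyanophenyl member lower) but not in the gas phase.

How often such an estimate holds was counted on some computed cases of the class; for further cases it may hold less often.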